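Both paths start from the same two molecules, `Fc1cccc([C:3]#[N+:1][O-:7])c1` and `C[C:8](C)=[CH2:2]`. The drawings are all that can be trusted at the outset, so it pays to read them with care. In the molecule with the fluorinated benzene ring, C3 carries that ring and is triple-bonded to N1, and N1 is bonded to O7. N1 carries the formal positive charge and O7 the formal negative one. In the other molecule, C8 bears two methyl groups and is double-bonded to C2, a methylene end.

Some changes are common to both paths. C3 and O7 are the two ends of the chain C3, N1, O7, and each of them must bond to one carbon of the double bond. A ring of five atoms closes, holding C3, N1, O7, C2 and C8. Two new bonds form on either path. C2-C8 drops to a single bond. C3-N1 drops to a double bond. In both products N1 is bonded to O7 and double-bonded to C3, and C3 still carries the benzene ring.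

What the drawing leaves open is which end goes to which. On the substituted carbon at oxygen path, C3-C2 forms and O7-C8 forms, and the methylene carbon C2 ends up between C3 and C8: `Fc1cccc([C:3]#[N+:1][O-:7])c1.C[C:8](C)=[CH2:2]>>C[C:8]1(C)[O:7][N:1]=[C:3](c2cccc(F)c2)[CH2:2]1`. On the substituted carbon at carbon path, C3-C8 forms and O7-C2 forms, and C8, with its two methyl groups, ends up between C3 and C2: `Fc1cccc([C:3]#[N+:1][O-:7])c1.C[C:8](C)=[CH2:2]>>C[C:8]1(C)[C:3](c2cccc(F)c2)=[N:1][O:7][CH2:2]1`.

Three things are open, and the drawings settle none of them. How far have the new bonds come at each transition state? How high is each barrier? What separates the two products in energy?

Take the substituted carbon at oxygen path. At its saddle point the reacting atoms form a ring of five atoms, and the lengths of the two new contacts are what to ask for. The optimised structure has 2.24 Å for C3-C2 and 2.44 Å for O7-C8 at the transition state of the substituted carbon at oxygen path. A length is one measure of a forming bond, and bond order is another: by bond order is meant the Wiberg bond order in the IAO basis, at B3LYP-D3(BJ)/def2-SVP. On that measure, C3-C2 has made 28% of its change in bond order at the transition state of the substituted carbon at oxygen path, and O7-C8 has made 19% of its change in bond order.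

Now the same questions for the substituted carbon at carbon path. Its reacting atoms also form a ring of five atoms at the saddle point, with the partners exchanged. Here the calculation finds 2.23 Å for C3-C8 and 2.23 Å for O7-C2 at the transition state of the substituted carbon at carbon path. Turning to bond order, C3-C8 has made 31% of its change in bond order, and O7-C2 has made 29% of its change in bond order.

Where do these two saddle points stand along their paths? The transition state is early in both paths.

Geometry names no energy, and energy is the next thing that has to be known. How high is each barrier? For every energy from here on, the level is ωB97M-V/def2-TZVP//B3LYP-D3(BJ)/def2-SVP in the gas phase and the energies are given in electronic energy, unless something else is named; a barrier is counted from the separated molecules. Set side by side, going from the substituted carbon at carbon path to the substituted carbon at oxygen path lowers the barrier in electronic energy above the separated molecules at ωB97M-V/def2-TZVP//B3LYP-D3(BJ)/def2-SVP in the gas phase by 4.6 kcal/mol, from 17.4 kcal/mol to 12.8 kcal/mol. That leaves a verdict on the fork: the substituted carbon at oxygen path is favoured over the substituted carbon at carbon path, of the paths computed.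

The third question concerns the two rings. They hold the same atoms, joined in a different order, and a careful reader asks what that difference is worth. The calculation sets them against each other directly: the reaction energy in electronic energy between the separate, relaxed molecules of the two sides at ωB97M-V/def2-TZVP//B3LYP-D3(BJ)/def2-SVP in the gas phase on the substituted carbon at oxygen path, -53.1 kcal/mol, is lower than that on the substituted carbon at carbon path, -46.3 kcal/mol.

One last question concerns the geometries themselves: what barriers do the same saddle points have at the level on which they were optimised? The barrier in electronic energy above the separated molecules at B3LYP-D3(BJ)/def2-SVP in the gas phase on the substituted carbon at oxygen path, 7.9 kcal/mol, is lower than that on the substituted carbon at carbon path, 13.4 kcal/mol.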